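`c1c2c(ccc1)c(cn2Cc1ccc(Cl)cc1)[C:5]([C:7](=[O:3])[NH:2][c:6]1[cH:1]ccc2c1nccc2)=O`

Both sides of this step hold the same atoms, bonded in the same order: a chlorobenzyl group on the indole nitrogen, a ketone at C5, an amide carbonyl at C7 and a quinoline ring on N2. You see the molecule here: `c1c2c(ccc1)c(cn2Cc1ccc(Cl)cc1)[C:5]([C:7](=[O:3])[NH:2][c:6]1[cH:1]ccc2c1nccc2)=O`. The moving part is C7-N2, the bond from the carbonyl carbon to the nitrogen that carries H2 and C6. What kind of step is this? No bond forms or breaks: this is a rotation around the bond from carbon to nitrogen in an N-aryl amide. The side of O3 is held by C6 at the start and by H2 at the end. OrbMol v2 (a neural network potential) gave both energies and geometries.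

A forecaster was given the structures, the kind of step and a remark on the starting form, and no number. The forecaster took the start for an ordinary amide arrangement of unusual stability, with H2 held at once by the quinoline nitrogen and the ketone oxygen on C5, and with the aryl ring kept in conjugation with the nitrogen. Twisting about C7-N2 would break the nitrogen lone pair's donation into the C7 carbonyl, and the adjacent ketone made that carbonyl electron-poor, so the amide resonance being lost looked stronger than usual. Against that, the forecaster reckoned, the nitrogen could donate into the aryl ring at the saddle, which took a little off the barrier. The contact from H2 to the ketone oxygen had to go at the saddle, while the contact to the quinoline nitrogen could largely survive, weakened as the nitrogen pyramidalised, and that net penalty was laid on top of a typical secondary amide barrier. For the bond itself, the forecaster pictured C7-N2 losing its partial double bond character and stretching to nearly a single bond between a trigonal carbon and a slightly pyramidal nitrogen.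

What did the calculation find? Barriers start from the starting form, in gas-phase electronic energy, if nothing else is said. The step costs a barrier of 12.0 kcal/mol in electronic energy. The path was followed from one initial conformer. The guess of 20.5 kcal/mol for the barrier in electronic energy turned out 8.5 kcal/mol too high. Count heat and entropy and you read 11.9 kcal/mol as the free energy of activation at 298 K and one atmosphere (low modes treated after Grimme). The end lies at 0.3 kcal/mol in electronic energy against the start, which counts as level. The free energy of the step at 298 K comes to 0.4 kcal/mol. OrbMol v2 stands in for ωB97M-V with def2-TZVPD.

How does the axis answer? C7-N2 is 1.36 Å at the start, 1.44 Å in the transition state and 1.36 Å at the end. On the axis at the transition state the forecaster offered 1.43 Å, which is 0.01 Å too short. C7-O3 comes to 1.20 Å at the saddle, against 1.21 Å at the start and 1.21 Å at the end. C7-C5 is 1.54 Å at all three points. The total of the bond angles around N2 is 354° at the start, about 345° in the transition structure and 356° at the end. Where do the groups on N2 go? At the saddle point both groups on N2 lean away from O3, one on each face of the carbonyl plane. The dihedral angle O3-C7-N2-H2 reads 114° at the saddle point, against about 180° at the start and about 0° at the end. At the start the dihedral angle O3-C7-N2-C6 is about -25°, at the saddle point -112°, at the end about -160°. N2-C6 turns as well on the way. At the start the departure from flat about N2-C6 is about 55°, at the transition state about 10°, at the end about 45°. Just one of the two paths over the top was calculated.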